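The drawn step, `C/[CH:3]=[CH:7]/[C:6](C(F)(F)F)=[CH:9]\[CH3:8]>>C[CH2:3]/[CH:7]=[C:6](/C(F)(F)F)[CH:9]=[CH2:8]`, starts from a chain of five carbons: C8, C9, C6, C7 and C3. C8 is a methyl carbon that carries H8 and is bonded to C9. C3 stands at the other end of the chain, carries a methyl group of its own and is doubly bonded to C7. The trifluoromethyl group sits on C6, the middle atom of the chain, and C6 is doubly bonded to C9. The H8-C8 bond breaks and the H8-C3 bond forms. C8-C9 rises to a double bond and C6-C7 rises to a double bond, while C9-C6 drops to a single bond and C7-C3 drops to a single bond.

The step drawn here, read from left to right, is a [1,5]-sigmatropic hydrogen shift.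

The forecaster reasoned that the cost would lie in stretching a carbon-hydrogen bond and flattening the chain into a closed loop. It reasoned that the trifluoromethyl group would perturb the barrier only slightly because it would take no direct part in the bond changes. The methyl group on C3 was thought to be a spectator. For the two ends of the step, the forecaster reasoned that one double bond would lose an alkyl substituent. It concluded that this loss would cost stability, so the product should lie above the reactant.

What follows is electronic energy at ωB97M-V/def2-TZVP on geometries from B3LYP-D3(BJ)/def2-SVP in the gas phase, with each barrier counted from the reactant at its lowest located minimum, wherever nothing else is named. The calculation finds a barrier that comes to 40.1 kcal/mol above the reactant at its lowest located minimum, in electronic energy at ωB97M-V/def2-TZVP//B3LYP-D3(BJ)/def2-SVP in the gas phase. Concerning the height of this saddle point, the blind forecast of 34.0 kcal/mol for the barrier in electronic energy above the reactant at its lowest located minimum at ωB97M-V/def2-TZVP//B3LYP-D3(BJ)/def2-SVP in the gas phase was 6.1 kcal/mol too low.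

The choice of level comes next. Keeping the structures of the saddle point and of the minima on both sides as B3LYP-D3(BJ)/def2-SVP gave them, the barrier in electronic energy above the reactant at its lowest located minimum in the gas phase is 37.0 kcal/mol at B3LYP-D3(BJ)/def2-SVP, 39.9 kcal/mol at M06-2X/6-311+G(d,p), 40.5 kcal/mol at M06-2X/6-31G(d), 38.5 kcal/mol at ωB97X-D/def2-SVP and 40.1 kcal/mol at ωB97M-V/def2-TZVP. Each other level can also be read as a shift from the level of the geometries. Set against B3LYP-D3(BJ)/def2-SVP, ωB97X-D/def2-SVP//B3LYP-D3(BJ)/def2-SVP raises the barrier, counted from the reactant at its lowest located minimum, by 1.5 kcal/mol; both barriers are in electronic energy in the gas phase. In the same way, set against B3LYP-D3(BJ)/def2-SVP, M06-2X/6-311+G(d,p)//B3LYP-D3(BJ)/def2-SVP raises the barrier, counted from the reactant at its lowest located minimum, by 2.9 kcal/mol; both barriers are in electronic energy in the gas phase. The third comparison runs alike: set against B3LYP-D3(BJ)/def2-SVP, M06-2X/6-31G(d)//B3LYP-D3(BJ)/def2-SVP raises the barrier, counted from the reactant at its lowest located minimum, by 3.5 kcal/mol; both barriers are in electronic energy in the gas phase.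

Continuum solvent enters last, with two models for each of two solvents. The barrier, counted from the reactant at its lowest located minimum, moves by 0.2 kcal/mol on the way from the gas phase into a conductor-like polarizable continuum model of acetonitrile, at B3LYP-D3(BJ)/def2-SVP, in electronic energy: the two values count as about the same. With the second model of that solvent, the barrier, counted from the reactant at its lowest located minimum, moves by 0.2 kcal/mol on the way from the gas phase into the SMD (solvation model based on density) continuum model of acetonitrile, at B3LYP-D3(BJ)/def2-SVP, in electronic energy: the two values count as about the same. For the other solvent, the barrier, counted from the reactant at its lowest located minimum, moves by 0.1 kcal/mol on the way from the gas phase into a conductor-like polarizable continuum model of toluene, at B3LYP-D3(BJ)/def2-SVP, in electronic energy: the two values count as about the same. Its second model completes the set: the barrier, counted from the reactant at its lowest located minimum, moves by 0.1 kcal/mol on the way from the gas phase into the SMD (solvation model based on density) continuum model of toluene, at B3LYP-D3(BJ)/def2-SVP, in electronic energy: the two values count as about the same.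

The path ends at the product. The step has a 3.4 kcal/mol reaction energy between the minima at the two ends of the path, in electronic energy at ωB97M-V/def2-TZVP//B3LYP-D3(BJ)/def2-SVP in the gas phase. It also has a 4.0 kcal/mol reaction energy between the minima at the two ends of the path, in electronic energy at B3LYP-D3(BJ)/def2-SVP in the gas phase. The calculation adds a 3.4 kcal/mol reaction energy between the reactant and the product, each at its lowest located minimum, in electronic energy at ωB97M-V/def2-TZVP//B3LYP-D3(BJ)/def2-SVP in the gas phase. The blind forecast of 3.0 kcal/mol for the reaction energy in electronic energy between the reactant and the product, each at its lowest located minimum at ωB97M-V/def2-TZVP//B3LYP-D3(BJ)/def2-SVP in the gas phase was 0.4 kcal/mol too low, which counts as a hit.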